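`CC(=O)OC[C:8]1([N+:5](C)(C)[O-:3])CC[CH2:6]1`

Which of H6-O3, H6-C6 and C8-N5 have to be made, and which broken, in `CC(=O)OC[C:8]1([N+:5](C)(C)[O-:3])CC[CH2:6]1>>CC(=O)OC[C:8]1=[CH:6]CC1.C[N:5](C)[OH:3]`?

The step drawn here, read from left to right, is a Cope elimination.

H6-O3 forms, and it is the one new bond to hydrogen on the product side. H6-C6 breaks, which takes H6 off carbon and places it on oxygen. C8-N5 breaks as well, which parts the nitrogen from the ring. C6-C8 rises to a double bond as drawn.

What is the molecule on the left? It is a dimethyl amine oxide built on a four-membered carbon ring. N5 carries a formal positive charge and O3 a formal negative charge.

What sits at the two carbons that give up a bond? C8 is a ring carbon with no hydrogen, and it bears an acetoxymethyl group, an arm that ends in an ester. C6 is the ring methylene bonded to C8, with no substituent, and H6 is one of its two hydrogens.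

What stands on the right? There are two separate neutral molecules. One is a cyclobutene, with C8 as its substituted alkene carbon and C6 as its alkene carbon with one hydrogen. The other is dimethylhydroxylamine, in which O3 is a hydroxyl oxygen and N5 a neutral amine nitrogen.

Throughout this class one molecule becomes two; both reaction energies are differences between the separate, relaxed molecules of the two sides, product side less reactant side; the geometries, the harmonic frequencies and the energies all come from one level, B3LYP-D3(BJ)/def2-SVP in the gas phase; free energies are for ideal gases at 298.15 K, each species at 1 atm; the entropy term of a correction is minus that temperature times the change of entropy, so a loss of entropy gives it a plus sign. The correction of this step is -18.0 kcal/mol: its reaction energy is 12.9 kcal/mol in electronic energy and -5.1 kcal/mol in free energy. By itself the entropy term is -15.1 kcal/mol: each of the two products has translation and rotation of its own, where the one reactant had a single share; zero-point energy and thermal enthalpy make up the other -2.9 kcal/mol of the correction. Class aside, over 8,900 computed steps in which one molecule becomes two, none larger than 27 non-hydrogen atoms, the middle one of the corrections is -15.2 kcal/mol; four in five stay between -17.1 kcal/mol and -13.4 kcal/mol; so the rule by the count of molecules reads, for a step of no known class: its electronic reaction energy less 15.2 kcal/mol, with 1.9 kcal/mol as the margin. The margin is too narrow for some kinds of splitting, though, which take off about 18 kcal/mol. Among 86 counted steps of this class the median correction is -17.2 kcal/mol; -18.5 kcal/mol to -16.3 kcal/mol holds four in five; this step lies inside that range. On a further step of the class the estimate of the reaction energy in free energy is its electronic reaction energy less 17.2 kcal/mol, with a margin of 1.3 kcal/mol, and at least four in five of the counted corrections lie that near the median; neither margin says how accurate a reaction energy is at this level: each measures the spread of the correction. Worked on this step, the rule by the count of molecules gives -2.3 kcal/mol; the calculation has -5.1 kcal/mol; the two lie 2.8 kcal/mol apart, outside the count's margin of 1.9 kcal/mol. By the class's median, 12.9 kcal/mol less 17.2 kcal/mol, the estimate for this step is -4.3 kcal/mol: a gap of 0.8 kcal/mol to the computed -5.1 kcal/mol, inside the class's margin of 1.3 kcal/mol; on this step the class's rule is the closer of the two.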